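Notes to self on the azide and cyclopentene fork. Look at the drawings before anything else. In `C=C[N:1]=[N+:5]=[N-:3]`, N1 carries the vinyl group, N5 stands in the middle of the three nitrogens, and N3 is the bare end. In `CC(C)[C:4]1=[CH:7]CCC1`, the five-membered carbon ring has its double bond between C4 and C7. C4 carries the isopropyl group and has no hydrogen, while C7 carries one hydrogen and no substituent. The two ends of the azide differ, and so do the two ends of the double bond, so two pairings are possible.

One path puts the isopropyl-bearing carbon at terminal nitrogen: `C=C[N:1]=[N+:5]=[N-:3].CC(C)[C:4]1=[CH:7]CCC1>>C=C[N:1]1[N:5]=[N:3][C@:4]2(C(C)C)CCC[C@H:7]12`. Here N1-C7 forms and N3-C4 forms. The other puts the isopropyl-bearing carbon at substituted nitrogen: `C=C[N:1]=[N+:5]=[N-:3].CC(C)[C:4]1=[CH:7]CCC1>>C=C[N:1]1[N:5]=[N:3][C@@H:7]2CCC[C@:4]12C(C)C`. Here N1-C4 forms and N3-C7 forms. Short names for my notes: the terminal-nitrogen path and the substituted-nitrogen path. On both, C7-C4 and N1-N5 each drop to a single bond, and the reacting atoms form a ring of five atoms at the transition state. Each product has a new five-membered ring of N1, N5, N3, C4 and C7, fused to the old carbon ring along C7-C4. In `C=C[N:1]1[N:5]=[N:3][C@:4]2(C(C)C)CCC[C@H:7]12`, N1 is bonded to C7 and the isopropyl-bearing C4 is bonded to N3. In `C=C[N:1]1[N:5]=[N:3][C@@H:7]2CCC[C@@:4]21C(C)C`, N1 is bonded to C4, and the vinyl and isopropyl groups stand on neighbouring ring atoms.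

The forecaster reasoned that the alkene would be electron-rich relative to the azide. It reasoned that the filled orbital of the alkene would donate into the empty orbital of the azide. It thought that the filled orbital would have its larger lobe on C7 and that the empty orbital would have its larger lobe on N3. The forecaster reasoned that the best match would therefore join C7 to N3 and leave C4 to pair with N1. It judged that keeping the isopropyl and vinyl groups apart would give the other path less than the orbital mismatch would take from it. The forecaster expected that the substituted-nitrogen path would have the lower barrier, and it guessed a size for the gap.

What follows is electronic energy at ωB97M-V/def2-TZVP on geometries from B3LYP-D3(BJ)/def2-SVP in the gas phase, with each barrier counted from the separated molecules, wherever nothing else is named. On the order of the two barriers, the blind forecast that the isopropyl-bearing carbon at substituted nitrogen path would have the lower barrier holds: the barrier in electronic energy above the separated molecules at ωB97M-V/def2-TZVP//B3LYP-D3(BJ)/def2-SVP in the gas phase on the isopropyl-bearing carbon at substituted nitrogen path, 17.6 kcal/mol, is lower than that on the isopropyl-bearing carbon at terminal nitrogen path, 19.4 kcal/mol. The blind forecast of 2.0 kcal/mol for the gap by which the isopropyl-bearing carbon at substituted nitrogen path would lie below the other, both barriers taken in electronic energy above the separated molecules at ωB97M-V/def2-TZVP//B3LYP-D3(BJ)/def2-SVP in the gas phase, came out 0.2 kcal/mol too large, which counts as a hit.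

In the calculation, the isopropyl-bearing carbon at substituted nitrogen path is favoured over the isopropyl-bearing carbon at terminal nitrogen path, of the paths computed, and the barrier in electronic energy above the separated molecules at ωB97M-V/def2-TZVP//B3LYP-D3(BJ)/def2-SVP in the gas phase of the isopropyl-bearing carbon at substituted nitrogen path lies 1.8 kcal/mol below that of the isopropyl-bearing carbon at terminal nitrogen path.

Now the two transition states. The transition state is early in both paths. By bond order is meant the Wiberg bond order in the IAO basis, by charge the IAO charge, at B3LYP-D3(BJ)/def2-SVP. The two paths are about the same in the mean share of their change in bond order that the two forming bonds have made, the charge on N1 and the charge on N3, all at the transition state.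

Next, synchronicity. The synchronicity at the transition state of the isopropyl-bearing carbon at terminal nitrogen path, 0.93, is larger than that at the transition state of the isopropyl-bearing carbon at substituted nitrogen path, 0.86.

Then the two alkene carbons. The transition state of the terminal-nitrogen path carries C7 with a charge of -0.10 e at the transition state of the isopropyl-bearing carbon at terminal nitrogen path and C4 with a charge of 0.01 e. The transition state of the substituted-nitrogen path carries C7 with a charge of -0.15 e at the transition state of the isopropyl-bearing carbon at substituted nitrogen path and C4 with a charge of 0.06 e.

On to the two products. The reaction energy in electronic energy between the separate, relaxed molecules of the two sides at ωB97M-V/def2-TZVP//B3LYP-D3(BJ)/def2-SVP in the gas phase on the isopropyl-bearing carbon at terminal nitrogen path, -38.8 kcal/mol, is lower than that on the isopropyl-bearing carbon at substituted nitrogen path, -34.5 kcal/mol.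

One more pair of barriers belongs in these notes. The barrier in electronic energy above the separated molecules at B3LYP-D3(BJ)/def2-SVP in the gas phase on the isopropyl-bearing carbon at substituted nitrogen path, 10.8 kcal/mol, is lower than that on the isopropyl-bearing carbon at terminal nitrogen path, 12.4 kcal/mol.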